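`CC(C)/[CH:5]=[S+:6]/[O-:9].COC(=O)[CH:7]=[CH2:8]`

Two bonds have to be made in every member of this series: C5-C8 and O9-C7. Nothing breaks outright. C5-S6 drops to a single bond, and C8-C7 drops to a single bond. S6-O9 is drawn single on both sides, so the drawn structures alone say nothing about it.

The partner shared by all five is `CC(C)/[CH:5]=[S+:6]/[O-:9]`, drawn with a double bond between C5 and S6, a plus sign on S6 and a minus sign on O9. The other partner brings the double bond between C7 and C8. For the methoxycarbonyl member the whole change is `CC(C)/[CH:5]=[S+:6]/[O-:9].COC(=O)[CH:7]=[CH2:8]>>COC(=O)[C@@H:7]1[O:9][S:6][C@@H:5](C(C)C)[CH2:8]1`. The product ring holds five atoms, in the order C5, S6, O9, C7, C8. At the transition state of each member the reacting atoms form a ring of five atoms.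

What differs, then? One group, and it stands on C7, the carbon that takes up O9. It sits directly on a reacting atom, outside the new ring, while C8, the other end of the double bond, carries only hydrogens. Three members put a carbonyl carbon on C7: methoxycarbonyl in `[CH2:8]=[CH:7]C(=O)OC`, formyl in `[CH2:8]=[CH:7]C=O` and carbamoyl in `[CH2:8]=[CH:7]C(N)=O`. They part over what else that carbonyl carbon holds: an oxygen with a methyl on it, a hydrogen, or a nitrogen. In the calculation the transition states of these three have the carbonyl group s-cis to the double bond between C7 and C8. The other two stand apart as drawn. Trifluoromethyl in `[CH2:8]=[CH:7]C(F)(F)F` puts a saturated carbon with three fluorines on C7, and oxazol-2-yl in `C=Cc1ncco1` puts a ring carbon there, the one between the nitrogen and the oxygen of a five-membered ring.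

Does the choice of group shift the barrier, and by how much? What follows is electronic energy at ωB97M-V/def2-TZVP on geometries from B3LYP-D3(BJ)/def2-SVP in the gas phase wherever nothing else is named, with each barrier counted from the separated molecules. Each member's transition state is the exo one; the endo paths are not compared here. The five members line up, in rising order of the barrier in electronic energy above the separated molecules at ωB97M-V/def2-TZVP//B3LYP-D3(BJ)/def2-SVP in the gas phase: the carbamoyl member, 14.8 kcal/mol; the oxazol-2-yl member, 16.3 kcal/mol, and the methoxycarbonyl member, 16.6 kcal/mol, and the formyl member, 16.9 kcal/mol, about the same; the trifluoromethyl member, 19.5 kcal/mol. Lined up this way, the series covers a range of 4.7 kcal/mol between the lowest and the highest value of the barrier in electronic energy above the separated molecules at ωB97M-V/def2-TZVP//B3LYP-D3(BJ)/def2-SVP in the gas phase in the series.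

Which other quantity moves along with those numbers? Does the reaction energy go along with the barrier here? For the finished rings the calculation has, in rising order of the reaction energy in electronic energy between the separate, relaxed molecules of the two sides at ωB97M-V/def2-TZVP//B3LYP-D3(BJ)/def2-SVP in the gas phase: the carbamoyl member, -38.9 kcal/mol; the trifluoromethyl member, -36.3 kcal/mol; the formyl member, -34.8 kcal/mol, and the oxazol-2-yl member, -34.5 kcal/mol, and the methoxycarbonyl member, -34.3 kcal/mol, about the same. Among the five members, in four of the seven pairs that differ in both, the lower barrier in electronic energy above the separated molecules at ωB97M-V/def2-TZVP//B3LYP-D3(BJ)/def2-SVP in the gas phase goes with the lower reaction energy between the separate, relaxed molecules of the two sides, in the other three with the higher: the two do not go one way together. The transition state itself is the next place to look.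

Bond orders are Wiberg bond orders in the IAO basis and charges are IAO charges, at B3LYP-D3(BJ)/def2-SVP. The transition state is early in all five members. How far has each new bond come there? For the new bond at C5, in rising order of the share of its change in bond order that C5-C8 has made at the transition state: the trifluoromethyl member, 40%; the carbamoyl member, 46%, and the oxazol-2-yl member, 47%, and the formyl member, 48%, and the methoxycarbonyl member, 48%, about the same. At the other new bond, O9-C7 has made 28% of its change in bond order at the transition state of the methoxycarbonyl member, O9-C7 has made 28% of its change in bond order at the transition state of the carbamoyl member, and O9-C7 has made 25% of its change in bond order at the transition state of the formyl member. O9-C7 has made 30% of its change in bond order at the transition state of the trifluoromethyl member, and O9-C7 has made 23% of its change in bond order at the transition state of the oxazol-2-yl member. Set against each other inside a member, at the transition state of the formyl member, O9-C7 is less advanced than C5-C8, and C5-C8 is further along than O9-C7 at the transition state of the oxazol-2-yl member. At the transition state of the methoxycarbonyl member, C5-C8 is further along than O9-C7, and at the transition state of the carbamoyl member, C5-C8 is further along than O9-C7.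

Charges at the transition state come next, one atom at a time. C8 is the unsubstituted end of the double bond, the atom that takes up C5. In rising order of the charge on C8 at the transition state: the trifluoromethyl member, -0.30 e; the carbamoyl member, -0.27 e, and the methoxycarbonyl member, -0.27 e, and the oxazol-2-yl member, -0.27 e, and the formyl member, -0.26 e, about the same.

Now O9, the atom drawn with the minus sign. In rising order of the charge on O9 at the transition state: the oxazol-2-yl member, -0.74 e, and the carbamoyl member, -0.73 e, about the same; the formyl member, -0.70 e, and the methoxycarbonyl member, -0.70 e, and the trifluoromethyl member, -0.69 e, about the same. Among the five members, in every pair that differs in both, the lower barrier in electronic energy above the separated molecules at ωB97M-V/def2-TZVP//B3LYP-D3(BJ)/def2-SVP in the gas phase goes with the more negative charge on O9 at the transition state; in three further pairs the barrier differs though that charge does not.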